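The reactant end of the path holds two partners, the azide `CCN=[N+]=[N-]` and the nitrile `COC(=O)C#N`, and the step as drawn, with labels on the reacting atoms, is `CC[N:9]=[N+:8]=[N-:6].COC(=O)[C:5]#[N:7]>>CC[n:9]1[n:8][n:6][n:7][c:5]1C(=O)OC`. The step drawn here, read from left to right, is a 1,3-dipolar cycloaddition of an organic azide to a nitrile. In the azide a chain of three nitrogens runs from N9, which carries the ethyl group, through N8, which bears the formal positive charge, to N6, which bears the formal negative charge. In the nitrile, C5 carries the ester group and is joined to N7 by a triple bond. The two partners share no bond at this end of the path.

The drawn product is a five-membered ring of N9, N8, N6, N7 and C5, four nitrogens and one carbon. The ethyl group stays on N9 and the ester group stays on C5. Reading the two sides against each other, two bonds form: N9-C5 joins one end of the azide chain to the carbon of the nitrile, and N6-N7 joins the other end of the chain to the nitrogen of the nitrile. N9 and N6 are the two ends that close on C5 and N7, so the ring holds three atoms from the azide and two from the nitrile. N8 takes part in neither new bond and stays between N9 and N6.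

In this account, energies are given in electronic energy at B3LYP-D3(BJ)/def2-SVP in the gas phase, unless something else is named, and a barrier is counted from the complex of the two partners, and the bond orders are of Wiberg's kind, in the IAO basis. The reading begins with the pair N9-C5 and N6-N7. At 4% of the stretch of the path in which the bonds change the electronic energy at B3LYP-D3(BJ)/def2-SVP in the gas phase is 12.4 kcal/mol above the complex of the two partners, with N9-C5 at 2.31 Å (bond order 0.10), N6-N7 at 2.61 Å (0.05).

Where does the transition state lie on this path? The transition state comes at 42% of the stretch of the path in which the bonds change. Judged by how far the bond changes have come at the transition state, 28% on average (under 40% early, over 60% late), the transition state is early; the per cent of the stretch says where it lies on the way, which is another measure. How high is the barrier at that point? The calculation finds a barrier in electronic energy above the complex of the two partners at B3LYP-D3(BJ)/def2-SVP in the gas phase that comes to 22.0 kcal/mol. Beside it stands a barrier in electronic energy above the complex of the two partners at ωB97M-V/def2-TZVP//B3LYP-D3(BJ)/def2-SVP in the gas phase that comes to 25.4 kcal/mol. The path runs in one stage.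

At the next point, the labels to read are again N9-C5 and N6-N7. At 51% of the stretch of the path in which the bonds change the electronic energy at B3LYP-D3(BJ)/def2-SVP in the gas phase is 20.6 kcal/mol above the complex of the two partners, with N9-C5 at 1.79 Å (bond order 0.57), N6-N7 at 2.12 Å (0.43). At 51% of that stretch the path is not yet at its end: the energy there lies 53.0 kcal/mol above the minimum at the product end of the path. For the step as drawn, the path has a reaction energy in electronic energy between the minima at the two ends of the path at B3LYP-D3(BJ)/def2-SVP in the gas phase that comes to -32.4 kcal/mol.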